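Reading `O=C(c1cc[c:8]([N:3]=[N+:9]=[N-:2])[n:5]c1)C(F)(F)F>>O=C(c1cc[c:8]2[n:3][n:9][n:2][n:5]2c1)C(F)(F)F` from the left: C8 carries the azide chain, with N3 bonded to it, N9 in the middle and N2 at the free end, and the ring nitrogen N5 is bonded directly to C8. As drawn, from left to right, this step is an azide-tetrazole ring closure.

The left-hand molecule is a pyridine with two substituents: the azide chain on C8 and, on the ring carbon across from C8, a ketone carbonyl whose other partner is a trifluoromethyl group. Its formal charges lie in the chain, a plus on N9 and a minus on N2. N2 has one neighbour, N9. N5 has two, C8 and a ring carbon bearing hydrogen.

The right-hand molecule is a fused bicycle with the same atoms and no formal charges as drawn. Its six-membered ring shares the edge between C8 and N5 with a five-membered ring of four nitrogens and one carbon: C8, N3, N9, N2 and N5. The one new bond is N5-N2, which ties the free end of the chain to the ring nitrogen and closes that ring. N5 is now a fusion atom with three neighbours, and N2 has two. No bond is gone in the drawing. C8-N3, a plain single bond on the left, is a ring bond of the tetrazole on the right and gains double-bond character.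

The energies are electronic, in the gas phase; a reaction energy is the difference between the reactant and the product, each at its lowest located minimum; the geometries come from B3LYP-D3(BJ)/def2-SVP and stay the same at both levels. From M06-2X/def2-TZVP to ωB97M-V/def2-TZVP this step's reaction energy goes from 0.1 kcal/mol to -2.3 kcal/mol: a shift of -2.4 kcal/mol; the reaction energy's sign turns between the two levels. Within the class, over 401 counted steps, the median shift is -2.4 kcal/mol, with eight of ten between -2.9 kcal/mol and -2.2 kcal/mol; among those counted, this step lies inside that span. On a further step of the class, the reaction energy at ωB97M-V/def2-TZVP is estimated as the one at M06-2X/def2-TZVP less 2.4 kcal/mol, with a margin of 0.5 kcal/mol, as far as that span reaches from the median; it is the shift's spread that the margin measures: how near either level comes to the true value is another matter. On this step 0.1 kcal/mol less 2.4 kcal/mol gives -2.3 kcal/mol, which is the value computed at ωB97M-V/def2-TZVP to the tenth.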